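`COC(=O)[C:8](C#N)=[N+:6]=[N-:7].NC(=O)[CH:2]=[CH2:9]`

The ring of reacting atoms at the saddle point has five atoms, C8, N6, N7, C9 and C2, and it belongs to this reaction: `COC(=O)[C:8](C#N)=[N+:6]=[N-:7].NC(=O)[CH:2]=[CH2:9]>>COC(=O)[C@:8]1(C#N)[N:6]=[N:7][CH2:9][C@H:2]1C(N)=O`. As drawn, from left to right, this step is a 1,3-dipolar cycloaddition of a diazo compound to an alkene.

Going through the partners one at a time, for later me. The diazo compound is `COC(=O)[C:8](C#N)=[N+:6]=[N-:7]`. Its reacting chain runs C8, N6, N7: C8 is the diazo carbon, N6 is the inner nitrogen with the formal plus charge, and N7 is the terminal nitrogen with the formal minus charge. C8 carries no hydrogen. It bears a methyl ester group and a cyano group, each attached to it directly through its own carbon.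

The alkene is `[CH2:9]=[CH:2]C(N)=O`, acrylamide, and its double bond is C2-C9. C2 bears one hydrogen and a primary amide group, attached through the carbonyl carbon. C9 is the methylene end, with two hydrogens and no substituent.

The product is `COC(=O)[C@:8]1(C#N)[N:6]=[N:7][CH2:9][C@H:2]1C(N)=O`. Walking round its ring gives C8, N6, N7, C9, C2 and back to C8.

Now the bond changes, read straight off the drawings. Two bonds form. C8-C2 is a new bond between the diazo carbon and the amide-bearing alkene carbon. N7-C9 is a new bond between the terminal nitrogen and the methylene end. C8-N6 drops to a single bond, and C2-C9 drops to a single bond. N6-N7 is drawn double on both sides of the arrow. Every atom of both partners ends up in the product, and nothing leaves.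

What sits where matters for keeping this step apart from others of its kind. The ester, cyano and amide groups all stand at the two ends of C8-C2: two of them on C8, one on C2. The ends of N7-C9 carry no such group. In the product C8 is a quaternary carbon, bonded to the ester carbon, the cyano carbon, N6 and C2. Both C8 and C2 are drawn as stereocentres. The bonds inside the ester, cyano and amide groups stay as drawn throughout.

Where on the path between these two ends does the saddle point lie, and where does that put this step among its class?

Counted from the complex of the two partners, the energies are electronic, at B3LYP-D3(BJ)/def2-SVP in the gas phase; how far a bond has come is measured by the share made of its change in Wiberg bond order from end to end of the path. 23.3 kcal/mol is the barrier, -13.3 kcal/mol the reaction energy. The saddle point has C8-C2 at 2.29 Å (bond order 0.31) and N7-C9 at 2.00 Å (bond order 0.46). The 657 steps of its class, computed alike, have a median of 34% for how far the two forming bonds have come at the saddle point, and eight of ten lie between 27% and 39%; here it is 40% on the mean: this step lies at the upper edge of that span, within a point of its end. Of these steps the half with a reaction energy of -23.3 kcal/mol or under has its saddle points at a median of 32%, the other half at 37%: in this class the bonds have come less far at the saddle points of the more downhill steps; this step is of the less downhill half. Beside two other classes computed alike, from the most downhill on, each with its median reaction energy and the median of how far the bonds have come at its saddle points: a Curtius rearrangement, 165 steps: -47.7 kcal/mol, 35%; this step's class, 657 steps: -23.3 kcal/mol, 34%; a cheletropic loss of sulfur dioxide from a 3-sulfolene to a diene, 408 steps: +1.1 kcal/mol, 54%. In this step's class the bonds have come within 7 points of the class's median in eight of ten or more of the steps: so much to allow for on a next step of the class; less far the more downhill that next step is. For steps of this kind the more reliable ωB97M-V/def2-TZVP puts the reaction energy about 8 kcal/mol lower than B3LYP-D3(BJ)/def2-SVP does, which would make it about -21 kcal/mol for this step. At ωB97M-V/def2-TZVP the median reaction energy for this step's class would be about -31 kcal/mol in place of -23.3 kcal/mol. At ωB97M-V/def2-TZVP the median reaction energy for the Curtius rearrangement would be about -56 kcal/mol in place of -47.7 kcal/mol. At ωB97M-V/def2-TZVP the median reaction energy for the cheletropic loss of sulfur dioxide from a 3-sulfolene to a diene would be about +14 kcal/mol in place of +1.1 kcal/mol.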